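A: We start at the reactant end of the path, with an open-chain cation, `CC/[C:7]([C:3](=[OH+])[CH:2]=[CH2:5])=[CH:6]\C`. The oxygen on C3 carries a hydrogen and the formal positive charge. C3 has two carbon neighbours, C2 and C7.

B: Go through them.

A: C2 is doubly bonded to the terminal methylene carbon C5. C7 is doubly bonded to C6, and it bears an ethyl group. C6 bears a methyl group and one hydrogen.

B: So two carbon-carbon double bonds flank C3. Now the other side of the arrow.

A: There stands `CC[C:7]1=[C:3](O)[CH+:2][CH2:5][C@H:6]1C`, a cation with a five-membered ring. The ring holds C7, C3, C2, C5 and C6.

B: Name the new bond.

A: The new bond is C5-C6, between the far ends of those two double bonds, and it closes the ring. C5-C2 drops to a single bond, C7-C6 drops to a single bond, and C7-C3 rises to a double bond. In the drawing the positive charge now stands on C2, and the oxygen on C3 is a hydroxyl group. C6 has become a stereocentre. The step drawn here, read from left to right, is a Nazarov cyclisation.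

B: Then I want the path itself, with energies and bond orders.

A: Barriers are counted from the minimum at the reactant end of the path; unless something else is named they are given in electronic energy, in the gas phase, at B3LYP-D3(BJ)/def2-SVP. The bond orders are of Wiberg's kind, in the IAO basis and the charges are IAO charges. Look at C5 and C6. 2% into the stretch of the path in which the bonds change, the electronic energy at B3LYP-D3(BJ)/def2-SVP in the gas phase stands at 5.7 kcal/mol above the minimum at the reactant end of the path; C5-C6 is 2.68 Å long (bond order 0.09).

B: Where does the transition state lie?

A: The transition state lies at 53% of the stretch of the path in which the bonds change.

B: And how far has the bond change come there?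

A: Judged by how far the bond change has come at the transition state, 40% (under 40% early, over 60% late), the transition state is central; the per cent of the stretch says where it lies on the way, which is another measure. Along the path the bonds change in one stage.

B: At what point of the stretch is C5-C6 half changed?

A: C5-C6 is half changed at 59% of the stretch of the path in which the bonds change.

B: How high is the barrier?

A: The calculation gives a barrier in electronic energy above the minimum at the reactant end of the path at B3LYP-D3(BJ)/def2-SVP in the gas phase that comes to 14.5 kcal/mol. Right beside it stands a barrier in electronic energy above the minimum at the reactant end of the path at ωB97M-V/def2-TZVP//B3LYP-D3(BJ)/def2-SVP in the gas phase that comes to 14.5 kcal/mol.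

B: Take C5 and C6 once more.

A: 74% into the stretch of the path in which the bonds change, the electronic energy at B3LYP-D3(BJ)/def2-SVP in the gas phase stands at 8.5 kcal/mol above the minimum at the reactant end of the path; C5-C6 is 1.84 Å long (bond order 0.74). At 74% of that stretch the path is not yet at its end: the energy there lies 16.3 kcal/mol above the minimum at the product end of the path. The step has a -7.8 kcal/mol reaction energy in electronic energy between the minima at the two ends of the path at B3LYP-D3(BJ)/def2-SVP in the gas phase.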